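Which bonds change in each of the two reactions below, and what does the calculation give for each?

The first reaction is `C[NH:4][NH:12][NH2:8].N[N:14]=[O:9]>>C[NH:4][N:14](N)[OH:9].[H]/[N:8]=[N:12]\[H]`, and the second reaction is `C[NH:3][CH:7]=O.C=[CH:10][O:6]N>>C=[CH:10][NH:3]C.N[O:6][CH:7]=O`.

Start with what goes into the first reaction. One molecule is a chain of three nitrogens joined by single bonds: a methyl group and one hydrogen sit on N4, one hydrogen sits on the middle nitrogen N12, and two hydrogens sit on the end nitrogen N8, one of them the named H8. The other molecule is an amino group on a nitroso group: the amino group sits on N14, and N14 is joined to O9 by a double bond. Neither N14 nor O9 carries a hydrogen at the start. Counted off the drawing, the chain molecule has seven bonds to hydrogen and its partner has two.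

Two bonds form and two bonds break. N4-N14 forms and joins the methyl end of the chain to the nitroso nitrogen. H8-O9 forms and puts a hydrogen on the oxygen. N12-N4 breaks, which cuts the chain between its methyl end and its middle. N8-H8 breaks, which takes one hydrogen off the end nitrogen. Two further bonds change order in the drawing. N12-N8 rises to a double bond between the two nitrogens that remain of the chain. N14-O9 drops to a single bond. The chain is taken apart: N4 crosses to N14, and H8 crosses to O9. N4, N12, N8, H8, O9 and N14 are the reacting atoms, and at the saddle point they form a ring of six atoms.

At the end there is a new molecule built around N14, which bears the amino group it came with, N4 with its methyl group and hydrogen, and a hydroxyl group made of O9 and the former H8. All three bonds at N14 are single. Beside it stands a molecule that was absent at the start: N8 and N12 joined by a double bond, each with one hydrogen. Five nitrogens go in and five come out, and the methyl group stays on N4 from start to end.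

All barriers here stand at ωB97M-V/def2-TZVP on geometries from B3LYP-D3(BJ)/def2-SVP in the gas phase; each barrier is counted from the separated molecules. Zero-point and thermal terms come from a frequency calculation at B3LYP-D3(BJ)/def2-SVP, at 298.15 K. For the first reaction, in kcal/mol: 64.5 in electronic energy, 62.0 with zero-point energy, 61.2 as an enthalpy, 74.3 as a free energy (harmonic, 1 atm), 72.4 as a free energy (low modes after Grimme, 1 M).

The second reaction takes in two molecules that hold carbon, nitrogen and oxygen. One is a formamide with a methyl group on its nitrogen: N3 carries the methyl group and one hydrogen and is joined to C7, and C7, the carbon of the formyl group, carries one hydrogen and a double bond to an unlabelled oxygen. The other has a vinyl group on oxygen: C10 is the vinyl carbon joined to O6, a double bond leads from C10 to a methylene end, and O6 carries an amino group on its other side. Each of the two holds two carbons, one nitrogen, one oxygen and five hydrogens.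

Two bonds form and two bonds break here too. N3-C10 forms and puts the vinyl group on the methyl-bearing nitrogen. C7-O6 forms and puts the formyl group on the oxygen of the partner. C10-O6 breaks, which frees the vinyl group from that oxygen. N3-C7 breaks, which frees the formyl group from its nitrogen. The two partners trade groups: N3 takes up the vinyl group, and O6 takes up the formyl group. Both drawn double bonds stay double, and every hydrogen stays on the atom that held it at the start. N3, C7, O6 and C10 are the reacting atoms, and at the saddle point they form a ring of four atoms.

At the end one molecule has the vinyl group on N3, with the methyl group and the hydrogen still in place there. The other has the formyl group on O6, with the amino group still in place on O6. One holds three carbons and one nitrogen, and the other holds one carbon, one nitrogen and two oxygens.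

For the second reaction, in kcal/mol: 63.8 in electronic energy, 64.7 with zero-point energy, 63.5 as an enthalpy, 78.2 as a free energy (harmonic, 1 atm), 76.3 as a free energy (low modes after Grimme, 1 M).

Go back to the left sides of the two drawings: each holds two separate molecules. Moving the standard state from 1 atm to 1 M lowers both free-energy barriers by 1.9 kcal/mol at 298.15 K (RT ln 24.46): in each reaction two molecules become one saddle point. The low modes' treatment after Grimme moves the first reaction's barrier by 0.0 and the second's by 0.0 kcal/mol in the last step, apart from the standard state.

The right sides hold two molecules each as well. In each reaction the two bonds that form run between the partners. In the first reaction the two bonds that break both lie in the chain molecule; in the second reaction one breaks in each partner. The ring of reacting atoms has six members in the first reaction and four in the second. H8 stands among the ring atoms of the first reaction. Every ring atom of the second reaction is a heavy atom. With the two drawings next to each other, one finds that one or more of the bonds that form or break in the first reaction end at a hydrogen atom, in the second reaction none does; both start from two molecules and end as two; the two are paired because their electronic barriers lie within 5.0 kcal/mol, their heavy atoms within three, they share no molecule and are not of one class.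

The two barriers, within 1.0 kcal/mol of each other in electronic energy, lie 3.9 kcal/mol apart in free energy (low modes after Grimme, 1 M), the second reaction's the higher. Zero-point energy gives -3.4, the step to enthalpy +0.4, the step to free energy -1.6 and the last step 0.0 kcal/mol to the first reaction's barrier less the second's: in sum -4.6 kcal/mol, from +0.7 kcal/mol in electronic energy to -3.9 kcal/mol in free energy (low modes after Grimme, 1 M); a plus raises the first reaction's barrier against the second's. No other step moves the gap as far as zero-point energy does; that step leads in 81 of every 100 pairs of this kind (a hydrogen at the changing bonds in one reaction alone; both from two molecules to two) drawn as this one is, computed alike, in which one step leads at all. Zero-point energy shifts the first reaction's barrier by -2.5 and the second reaction's by +0.9 kcal/mol; 3.4 kcal/mol lies between the two steps, and the lower one is the first reaction's.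

The bond N8-H8 breaks at the end nitrogen of the chain, away from the methyl group, and that chain belongs to the first reaction. In the calculation, above 2,500 cm-1 the first reaction has nine modes in the two separate molecules and eight at the saddle point, the second ten and ten; in both the first count equals the number of bonds to hydrogen atoms; in the first reaction one bond to hydrogen breaks, N8-H8, and one such mode is missing at the saddle point; in the second reaction none breaks and none is missing. Each drawing holds bonds to hydrogen and everything else, and the modes above 2,500 cm-1 move the first reaction's barrier by -5.5 and the second's by -0.2 kcal/mol: the first reaction's part is the lower by 5.3 kcal/mol; all other modes together move the first's by +3.0 and the second's by +1.1 kcal/mol. One hydrogen crosses from one atom to another in the first reaction alone, and in this pair, as in 88 of 100 of its kind, the lower zero-point step is that of the reaction with a hydrogen among the atoms whose bonds form or break; here every pair of the kind is counted, whichever step leads, and only the two zero-point steps are compared. The modes above 2,500 cm-1 are the stretches of the bonds to hydrogen; in the first reaction the hydrogen whose bond breaks has no such stretch at the saddle point, and that stretch's zero-point energy comes off the barrier; of the 5.3 kcal/mol that the modes above 2,500 cm-1 put between the two zero-point steps, all other modes together take back 1.9 kcal/mol.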